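Question: which bonds change in the step `CC(C)(C)O[C:3]1=[CH:1][C:6](=O)[C:2]1(C)C>>CC(C)(C)O[C:3]([CH:1]=[C:6]=O)=[C:2](C)C`, and how high is its barrier?

Start with the reactant, `CC(C)(C)O[C:3]1=[CH:1][C:6](=O)[C:2]1(C)C`. Its ring has four carbon atoms: C3, C1, C6 and C2. C3 carries the tert-butoxy group through the ether oxygen and is joined to C1 by the ring double bond. C1 bears the one hydrogen on the ring. C6 is the carbonyl carbon, bonded to C1 on one side and to C2 on the other. C2 is a quaternary carbon: it bears two methyl groups and is also bonded to C3, which closes the ring.

Now the product, `C[C:2](C)=[C:3]([CH:1]=[C:6]=O)OC(C)(C)C`. It is open-chain, with the same atoms as the reactant, and the step is an isomerisation with one molecule on each side. The carbon chain runs C2, C3, C1, C6, and the carbonyl oxygen sits on C6. C6 has two double bonds, one to that oxygen and one to C1, which makes the end of the chain a ketene. C2 keeps both methyl groups and has a double bond to C3. C3 keeps the tert-butoxy group, and C1 keeps its hydrogen.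

Setting the two drawings side by side gives the changes. C6-C2 breaks, and this is the one bond of the ring that is lost. C6-C1 rises to a double bond. C3-C2 rises to a double bond. C1-C3 drops to a single bond. The bonds of the tert-butoxy group and of the two methyl groups are drawn alike on both sides.

Energies are electronic, at B3LYP-D3(BJ)/def2-SVP; the barrier is counted from the minimum at the reactant end of the path; each number in a solvent rests on single points at the gas-phase geometries and is set against the gas phase; 0.5 kcal/mol or less counts as about the same.

For this opening of the ring, the calculation finds a barrier of 27.4 kcal/mol in the gas phase.

Acetonitrile raises the barrier by 2.7 kcal/mol in the conductor-like model and raises it by 2.8 kcal/mol in SMD.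

Toluene raises the barrier by 1.5 kcal/mol in the conductor-like model and raises it by 1.7 kcal/mol in SMD.

In the conductor-like model the barrier comes out 1.2 kcal/mol higher in acetonitrile than in toluene.

The charges are IAO charges.

The labelled atoms are the four ring carbons of the reactant, C3, C1, C6 and C2: at them C6-C2 breaks, while C6-C1, C3-C2 and C1-C3 change their bond order.

At the transition state the labelled atoms bear 0.13 e more charge, signs aside, than at the reactant end of the path.

Of every 100 steps computed alike whose labelled atoms bear over 0.10 e more charge, signs aside, at the transition state, acetonitrile in the conductor-like model lowers the barrier in 64, leaves it about the same in 20 and raises it in 16: this step is one of the 16 with the higher barrier; in SMD acetonitrile raises this step's barrier.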